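`Fc1ccc([C:6]2(c3ccc(F)cc3)[N:9]=[N:2][CH2:3][S:7]2)cc1`

Reading the drawing: C6 carries two para-fluorophenyl groups, identical ones, beside its two ring bonds, and C3 is a methylene with two hydrogens. The step as drawn is `Fc1ccc([C:6]2(c3ccc(F)cc3)[N:9]=[N:2][CH2:3][S:7]2)cc1>>Fc1ccc([C-:6](c2ccc(F)cc2)[S+:7]=[CH2:3])cc1.[N:9]#[N:2]`. The step drawn here, read from left to right, is a loss of dinitrogen from a 2,5-dihydro-1,3,4-thiadiazole to a reactive thiocarbonyl ylide, which goes on to a thiirane in the Barton-Kellogg olefination. The reactant, `Fc1ccc([C:6]2(c3ccc(F)cc3)[N:9]=[N:2][CH2:3][S:7]2)cc1`, is a five-membered ring that runs C6, N9, N2, C3, S7 and closes back onto C6. N9 and N2 are joined by a double bond and carry no hydrogen. Each nitrogen has one ring carbon as its other neighbour: N9 is attached to C6, N2 to C3. S7 is bonded to both of those carbons and bears no substituent beyond them. Each fluorine stands para to the aryl carbon attached to C6. Two bonds break, C3-N2 and N9-C6, and these are the two carbon-nitrogen bonds of the ring. N2 and N9 end up as `[N:9]#[N:2]`, with N2-N9 rising to a triple bond. The five-membered ring is gone. What remains is the open ylide `[CH2:3]=[S+:7][C-:6](c1ccc(F)cc1)c1ccc(F)cc1`: C3-S7 rises to a double bond, S7 now bears a formal positive charge, and C6 bears a formal negative charge beside its two aryl groups.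

In this class one molecule passes through the saddle point; its barriers here are measured from the reactant at its lowest located minimum, at B3LYP-D3(BJ)/def2-SVP, gas phase, on that level's own geometries and harmonic frequencies. A barrier with zero-point energy is the electronic barrier plus the change in the energy that vibrations retain at absolute zero. The correction of -2.3 kcal/mol carries this step's electronic barrier, 19.6 kcal/mol, to the barrier with zero-point energy, 17.3 kcal/mol. -2.5 kcal/mol is the median correction over 36 of the class's steps, and -2.8 kcal/mol to -2.3 kcal/mol holds four in five of them; the step told here lies at the upper end of that range. The rule to carry over: electronic barrier less 2.5 kcal/mol gives the barrier with zero-point energy, within 0.3 kcal/mol for at least four in five counted steps. The rule's answer for this step is 17.1 kcal/mol, the calculated barrier 17.3 kcal/mol; they part by 0.2 kcal/mol: inside the margin.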